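A: Start with the drawn reactant, `C[C:4](C)([CH2:5]O)[CH2:8][CH:2]=O`. C4 is a quaternary carbon: it carries two methyl groups, the hydroxymethyl carbon C5 and the methylene C8. C8 in turn is joined to the aldehyde carbon C2.

B: And the products are `C[C:4](C)=[CH2:8]` and `O=[CH:2][CH2:5]O`. What has to happen between them?

A: C4-C5 breaks and C8-C2 breaks. C5-C2 forms, and C4-C8 rises to a double bond. The reacting atoms C4, C5, C2 and C8 make a ring of four atoms at the transition state.

B: The hydroxyl oxygen sits on C5 and the carbonyl oxygen on C2, yet neither is among the reacting atoms. What would one expect from that?

A: The forecaster reasoned that a four-centre exchange of sigma bonds has no easy route and that no heteroatom could assist. It therefore expected a very demanding climb.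

B: And the sequence?

A: The forecaster thought that the bond from the fully substituted C4 to C5 would loosen first, helped by double-bond character that should grow between C4 and C8. The bond next to the carbonyl group was expected to stay until C5 had moved toward C2. The forecaster pictured an opening shift of C5 and a closing expulsion of the aldehyde fragment, so it expected one saddle with two distinct stages. The saddle itself should sit roughly midway.

B: Then let us walk the path. Conventions before anything else.

A: For everything below, the level is B3LYP-D3(BJ)/def2-SVP in the gas phase and the energies are given in electronic energy, unless something else is named; a barrier is counted from the minimum at the reactant end of the path. Also, the bond orders are of Wiberg's kind, in the IAO basis.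

B: Where do the three bonds stand at the start of the stretch in which they change?

A: Looking at the four-atom array there, at 2% of the stretch of the path in which the bonds change the electronic energy at B3LYP-D3(BJ)/def2-SVP in the gas phase is 29.8 kcal/mol above the minimum at the reactant end of the path, with C5-C2 at 2.53 Å (bond order 0.03), C4-C5 at 1.86 Å (0.84), C8-C2 at 1.48 Å (1.01).

B: Next I want the top. Where is it?

A: In the calculation, the transition state lies at 57% of the stretch of the path in which the bonds change. On its position, the blind forecast that the transition state would be central holds: judged by how far the bond changes have come, the transition state is central.

B: How high is it?

A: The path's own summit corresponds to a barrier of 75.5 kcal/mol in electronic energy above the minimum at the reactant end of the path at B3LYP-D3(BJ)/def2-SVP in the gas phase. A single point on the same geometry yields a barrier of 80.0 kcal/mol in electronic energy above the minimum at the reactant end of the path at ωB97M-V/def2-TZVP//B3LYP-D3(BJ)/def2-SVP in the gas phase.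

B: And the estimate made from the structures alone?

A: The blind forecast of 65.0 kcal/mol for the barrier in electronic energy above the minimum at the reactant end of the path at B3LYP-D3(BJ)/def2-SVP in the gas phase was 10.5 kcal/mol too low.

B: Now the two bonds that break. Which goes when?

A: Concerning the sequence, the blind forecast that C4-C5 would change before C8-C2 along the path holds: along the path C4-C5 changes before C8-C2. The midpoints locate it: C4-C5 is half changed at 36% of the stretch of the path in which the bonds change, and C8-C2 is half changed at 73% of that stretch.

B: And the new bond relative to the carbonyl-side cleavage?

A: Along the path C8-C2 lags behind C5-C2.

B: Does the profile divide into separate parts?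

A: As to the shape of the path, the blind forecast that the path would run in two stages does not hold: the path runs in one stage.

B: Finish at the product end. What is there to see between the alkene carbons and the departing fragment?

A: Look at the distance from C8 to C2 and at the bond joining C5 to C2: at 100% of the stretch of the path in which the bonds change the electronic energy at B3LYP-D3(BJ)/def2-SVP in the gas phase is 39.8 kcal/mol above the minimum at the reactant end of the path, with C5-C2 at 1.53 Å (bond order 0.97), C4-C5 at 2.82 Å (0.00), C8-C2 at 2.27 Å (0.14).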